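`[H]/[O+]=[N:4]\[N:6](C(C)(C)C)[O-:2].[H][H]`

Five atoms make up the ring in which bonds form and break: Ha and Hb of the hydrogen molecule, then N4, N6 and O2 of its partner. The partner is `[H]/[O+]=[N:4]\[N:6](C(C)(C)C)[O-:2]`. In it N6 carries the tert-butyl group and the negatively charged oxygen O2, and N6 is joined to N4, which is drawn with a double bond to a protonated, positively charged oxygen. The hydrogen molecule `[H][H]` lies across the two ends of this three-atom unit, and the product is `CC(C)(C)[N:6]([OH:2])[NH:4]O`, with a hydroxyl group on each nitrogen.

Reading the two drawings side by side gives the list of changes. O2-Ha forms, N4-Hb forms, and Ha-Hb breaks. N6 itself takes up no hydrogen; it only links the two atoms that do.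

Three things are open. How high is the barrier for splitting hydrogen across O2 and N4? Where on the path does the transition state lie? And does the hydrogen molecule come apart as its atoms are taken up, or in a separate event?

Two conventions are needed for what comes next. For the energies, the level is B3LYP-D3(BJ)/def2-SVP in the gas phase and the energies are given in electronic energy, unless something else is named; a barrier is counted from the complex of the two partners. For the bonds, the charges are IAO charges and the bond orders are of Wiberg's kind, in the IAO basis.

The place to look at the reactant end is the pair of gaps from the hydrogen atoms to O2 and N4, and the hydrogen molecule between them: at 5% of the stretch of the path in which the bonds change the electronic energy at B3LYP-D3(BJ)/def2-SVP in the gas phase is 21.5 kcal/mol above the complex of the two partners, with O2-Ha at 1.84 Å (bond order 0.07), N4-Hb at 2.05 Å (0.05), Ha-Hb at 0.79 Å (0.91).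

The next thing to ask about is the top of the path. The calculation finds a 48.7 kcal/mol barrier in electronic energy above the complex of the two partners at B3LYP-D3(BJ)/def2-SVP in the gas phase, and a second treatment of the same geometries yields a 49.7 kcal/mol barrier in electronic energy above the complex of the two partners at ωB97M-V/def2-TZVP//B3LYP-D3(BJ)/def2-SVP in the gas phase. As for its position, the transition state lies at 64% of the stretch of the path in which the bonds change. How do the two new bonds compare there? At that geometry O2-Ha and N4-Hb are about equally far along at the transition state.

Past the top, the same three distances are again what to watch, now on the product side: at 75% of the stretch of the path in which the bonds change the electronic energy at B3LYP-D3(BJ)/def2-SVP in the gas phase is 45.4 kcal/mol above the complex of the two partners, with O2-Ha at 1.22 Å (bond order 0.60), N4-Hb at 1.40 Å (0.58), Ha-Hb at 1.18 Å (0.27).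

That leaves the question of the sequence, asked of the bond in the hydrogen molecule and the new bond to nitrogen, and here the computed bond orders show that along the path Ha-Hb and N4-Hb change together.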